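`c1ccc(C[C@H:9]2[CH:5]=[CH:8][CH2:2]2)cc1>>c1ccc(C/[CH:9]=[CH:5]/[CH:8]=[CH2:2])cc1`

`CN(C)c1ccc([C@@H:9]2[CH:5]=[CH:8][CH2:2]2)cc1>>CN(C)c1ccc(/[CH:9]=[CH:5]/[CH:8]=[CH2:2])cc1`

As drawn, from left to right, either reaction is an electrocyclic ring opening of a cyclobutene.

The single change between the two structures is the group on C9: the benzyl member carries a benzyl group there, and the 4-(dimethylamino)phenyl member carries a 4-(dimethylamino)phenyl group. In the benzyl member a methylene carbon stands between C9 and the phenyl ring. In the 4-(dimethylamino)phenyl member the benzene ring is bonded directly to C9, and the dimethylamino group stands para to that bond. Each reactant is a cyclobutene whose four-membered ring consists of C9, C5, C8 and C2. C5 and C8 carry the ring double bond, C2 is a methylene carbon, and C9 is a stereocentre bearing one hydrogen and the varied group. In both reactions the ring bond C9-C2 breaks, and no bond forms between atoms that were apart. C9, which bears the varied group, is thus one end of the breaking bond. C9-C5 rises to a double bond, C5-C8 drops to a single bond, and C8-C2 rises to a double bond. Each product is an open-chain diene running C9, C5, C8, C2, with a terminal methylene at C2 and the varied group on C9.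

A barrier means, for both members, the height above the reactant at its lowest located minimum; one set of geometries, from B3LYP-D3(BJ)/def2-SVP, serves both kinds of energy, and the harmonic frequencies come from there too; at 1.0 kcal/mol or less a gap counts as too close to call; the level and the medium stay the same throughout: B3LYP-D3(BJ)/def2-SVP, in the gas phase; a free energy here means 298.15 K and an ideal gas at 1 atm for every molecule.

The benzyl member comes to a barrier of 33.4 kcal/mol in electronic energy, the 4-(dimethylamino)phenyl member to one of 25.7 kcal/mol; the gap is 7.7 kcal/mol, and the lower barrier is the 4-(dimethylamino)phenyl member's.

The benzyl member's barrier stands at 31.1 kcal/mol and the 4-(dimethylamino)phenyl member's at 24.1 kcal/mol in free energy; the 4-(dimethylamino)phenyl member's is the lower by 7.0 kcal/mol.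

With the change of the kind of energy the benzyl member's barrier moves by -2.3 kcal/mol and the 4-(dimethylamino)phenyl member's by -1.6 kcal/mol; with its sign, as the 4-(dimethylamino)phenyl member's barrier less the benzyl member's, the gap reads -7.7 kcal/mol and then -7.0 kcal/mol: a move of 0.7 kcal/mol.

For the 177 pairs counted in this class, which 120 reactions make up, a barrier's move has a median size of 1.7 kcal/mol, a gap's move one of 0.4 kcal/mol, and eight of ten gaps move by no more than 0.7 kcal/mol; 110 of the pairs have a gap that is called in electronic energy: in free energy the order is kept in 100 of these, turned round in none and too close to call in 10; this pair is among those counted.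

When a further pair of the class is taken up, take the gap in electronic energy as the estimate of the gap in free energy, usually to within 0.7 kcal/mol; against a gap's 0.4 kcal/mol, a barrier's own median move is 1.7 kcal/mol: twice as much or more; how true the harmonic treatment is lies outside these numbers.

With 0.7 kcal/mol, the move of this pair's gap lies within the allowance of 0.7 kcal/mol; the 4-(dimethylamino)phenyl member has the lower barrier in electronic energy and in free energy alike: the order holds.

How often such an estimate holds was counted on some computed cases of the class; for further cases it may hold less often.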